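What can be read off the drawing? In `[CH2:5]=[N+:4]=[N-:2].c1cncc([C:9]#[CH:1])c1>>c1cncc([C:9]2=[CH:1][N:2]=[N:4][CH2:5]2)c1`, the alkyne carbon C9 carries the pyridine ring and its neighbour C1 carries one hydrogen. On the other partner, C5 is a methylene end bonded to the central nitrogen N4, and N2 is the terminal nitrogen. Two new bonds must form, C5-C9 and N2-C1, and they close a ring of five atoms. As drawn, from left to right, this step is a 1,3-dipolar cycloaddition of a diazo compound to an alkyne.

What would anyone have to guess from this alone? The forecaster reasoned that the dipole must bend away from linear and that the alkyne must bend its substituents. It reasoned that the pyridyl ring should narrow the orbital gap between the partners. The forecaster concluded that the barrier should sit a little below that of an unactivated alkyne. For the energy of the whole step, the forecaster reasoned that two pi bonds are traded for two new sigma bonds. It thought that the second pi component of a triple bond is weak.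

What terms does a barrier need before it can be quoted? Here the level is ωB97M-V/def2-TZVP//B3LYP-D3(BJ)/def2-SVP in the gas phase, energies are told in electronic energy and a barrier is measured from the separated molecules, save where something else is named. For the saddle point of this step the calculation has a 17.5 kcal/mol barrier at ωB97M-V/def2-TZVP//B3LYP-D3(BJ)/def2-SVP in the gas phase, in electronic energy, above the separated molecules. The blind forecast of 15.0 kcal/mol for the barrier in electronic energy above the separated molecules at ωB97M-V/def2-TZVP//B3LYP-D3(BJ)/def2-SVP in the gas phase came out 2.5 kcal/mol too low.

Is that the barrier, though? Zero-point energy is the vibrational energy that a molecule keeps even at absolute zero. With that term included, the step shows an 18.8 kcal/mol barrier at ωB97M-V/def2-TZVP//B3LYP-D3(BJ)/def2-SVP in the gas phase, in electronic energy with zero-point energy, above the separated molecules. Enthalpy is the next term to ask for, and it brings an 18.2 kcal/mol barrier at ωB97M-V/def2-TZVP//B3LYP-D3(BJ)/def2-SVP in the gas phase, in enthalpy, above the separated molecules. Free energy with harmonic modes yields a 29.6 kcal/mol barrier at ωB97M-V/def2-TZVP//B3LYP-D3(BJ)/def2-SVP in the gas phase, in free energy (harmonic, 1 atm), above the separated molecules. What of the low modes? Their treatment in free energy yields a 30.4 kcal/mol barrier at ωB97M-V/def2-TZVP//B3LYP-D3(BJ)/def2-SVP in the gas phase, in free energy (low modes after Grimme, 1 atm), above the separated molecules. The standard state is still open, and with the same low modes the calculation arrives at a 28.5 kcal/mol barrier at ωB97M-V/def2-TZVP//B3LYP-D3(BJ)/def2-SVP in the gas phase, in free energy (low modes after Grimme, 1 M), above the separated molecules.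

From where should the count begin? A second zero is the complex of the two partners, and it brings a 20.1 kcal/mol barrier at ωB97M-V/def2-TZVP//B3LYP-D3(BJ)/def2-SVP in the gas phase, in electronic energy, above the complex of the two partners. The free energy with treated low modes on that zero comes with a 23.0 kcal/mol barrier at ωB97M-V/def2-TZVP//B3LYP-D3(BJ)/def2-SVP in the gas phase, in free energy (low modes after Grimme, 1 atm), above the complex of the two partners. Counted from the complex of the two partners the barrier in electronic energy at B3LYP-D3(BJ)/def2-SVP in the gas phase is 3.7 kcal/mol higher than counted from the separated molecules. One caution: in a basis of this size each partner borrows the other's basis functions once the two are close, which lowers the complex and the transition state by a few kcal/mol against the separated molecules (basis-set superposition).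

Where does the step lead? The step delivers a reaction energy of -56.3 kcal/mol at ωB97M-V/def2-TZVP//B3LYP-D3(BJ)/def2-SVP in the gas phase, in electronic energy, between the separate, relaxed molecules of the two sides. The path shows a reaction energy of -53.7 kcal/mol at ωB97M-V/def2-TZVP//B3LYP-D3(BJ)/def2-SVP in the gas phase, in electronic energy, between the minima at the two ends of the path. The same path has a reaction energy of -51.1 kcal/mol at B3LYP-D3(BJ)/def2-SVP in the gas phase, in electronic energy, between the minima at the two ends of the path. The blind forecast of -45.0 kcal/mol for the reaction energy in electronic energy between the separate, relaxed molecules of the two sides at ωB97M-V/def2-TZVP//B3LYP-D3(BJ)/def2-SVP in the gas phase came out 11.3 kcal/mol too high.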